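What does this ring give off, and how high is the barrier for that step?

Let us begin with the groups on the two ring carbons of `C[C:1]1(C)[N:2]=[N:4][C:7](CC(F)F)(CC(F)F)[S:6]1`. C1 bears two methyl groups, and C7 bears two difluoroethyl groups, each joined to C7 through its methylene end and carrying its two fluorine atoms on the outer carbon. Each of C1 and C7 has four bonds to carbon, nitrogen or sulfur. The whole reaction as drawn is `C[C:1]1(C)[N:2]=[N:4][C:7](CC(F)F)(CC(F)F)[S:6]1>>C[C:1](C)=[S+:6][C-:7](CC(F)F)CC(F)F.[N:2]#[N:4]`. The step drawn here, read from left to right, is a loss of dinitrogen from a 2,5-dihydro-1,3,4-thiadiazole to a reactive thiocarbonyl ylide, which goes on to a thiirane in the Barton-Kellogg olefination.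

The reactant has a five-membered ring made of C1, N2, N4, C7 and S6. N2 and N4 are joined by a double bond, N2 is bonded to C1, and N4 is bonded to C7. S6 links the two carbons through single bonds. Two bonds break in the step: C1-N2 and N4-C7. These are the bonds that hold the two nitrogen atoms in the ring, and their loss releases `[N:2]#[N:4]`, in which N2-N4 rises to a triple bond. The other product is the open chain `C[C:1](C)=[S+:6][C-:7](CC(F)F)CC(F)F`. In it, C1-S6 rises to a double bond and S6 bears a formal positive charge. C7 now bears a formal negative charge.

On geometries from B3LYP-D3(BJ)/def2-SVP throughout: electronic energies in the gas phase, with barriers from the reactant at its lowest located minimum. From M06-2X/def2-TZVP to ωB97M-V/def2-TZVP this step's barrier goes from 33.2 kcal/mol to 34.8 kcal/mol: by +1.6 kcal/mol. In its class the 36 steps computed alike have a median move of +1.8 kcal/mol; the middle eight tenths reach from +1.2 kcal/mol to +2.5 kcal/mol: this step lies inside that span. A next step of this class computed alike: its barrier at M06-2X/def2-TZVP plus the class's median, give or take 0.7 kcal/mol, is what to expect at ωB97M-V/def2-TZVP: it held in eight of ten or more of these steps. With no median added, this step's two barriers, 33.2 kcal/mol and 34.8 kcal/mol, are 1.6 kcal/mol apart; the median puts the sum at 35.0 kcal/mol, a distance of 0.2 kcal/mol: within the allowance. This step is itself among the 36 steps counted.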